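The problem as it is set. Given is the step `C[CH:3]([C:6](O)=[C:8]=N)[N:4](C)C>>[H]/N=[C:8](/[C:6](O)=[CH:3]\C)[N:4](C)C`. How high is the barrier? And of the two bonds to the amino nitrogen that change, which is further along at the transition state? For the convention: the level is B3LYP-D3/TZVP in the gas phase and the energies are given in electronic energy, unless something else is named; a barrier is counted from the reactant as the data set optimised it on its own. The energies are the RGD1 data set's own, at B3LYP-D3/TZVP; the set assigned the saddle point to this reaction with a trained classifier and reports no path followed from it at a DFT level; bond orders and charges are ours, at B3LYP-D3(BJ)/def2-SVP on the data set's geometries. The data set lists this step in the opposite direction: the side told here as the reactant is the one that it lists as the product, and the barrier told here is counted from the data set's own energies of the saddle point and of that side.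

I read the structures. In the reactant, C3 carries a methyl group, a hydrogen, the dimethylamino nitrogen N4 and the carbon C6. C6 carries the hydroxyl group and is drawn with a double bond to C8. C8 is drawn with a second double bond to a nitrogen that bears a hydrogen. In the product, N4 sits on C8. The double bond of C6 now goes to C3. I commit to the bond list. N4-C3 breaks. N4-C8 forms. C6-C3 rises to a double bond. C8-C6 drops to a single bond. The amino group has changed its place from one side of C6 to the other.

What kind of transition state? N4, C3, C6 and C8 are the reacting atoms, and they close a ring of four atoms. There is one molecule on each side.

Now the height. The forecaster reasoned that a four-membered array should be poorly suited to such a bond exchange. It reasoned that two things would soften this penalty. The forecaster pictured N4 as a good internal nucleophile toward C8, so that the forming bond could lend stabilisation. It also thought that the positive character left on C3 would be buffered by the methyl group and by C6 with its hydroxyl group. For this case the calculation gives a 37.5 kcal/mol barrier in electronic energy at B3LYP-D3/TZVP in the gas phase (above the reactant as the data set optimised it on its own). On the barrier: the blind forecast of 38.0 kcal/mol for the barrier in electronic energy at B3LYP-D3/TZVP in the gas phase (above the reactant as the data set optimised it on its own) was 0.5 kcal/mol too high, which counts as a hit.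

I want both sides of the hill. Between the two sides the calculation gives a reaction energy of -27.0 kcal/mol in electronic energy at B3LYP-D3/TZVP in the gas phase (between the molecules of the two sides, each as the data set optimised it on its own). For the back reaction it gives a 64.5 kcal/mol reverse barrier in electronic energy at B3LYP-D3/TZVP in the gas phase (above the product as the data set optimised it on its own).

Next the geometry of the ring. The forecaster expected the forming bond to be the shorter of the two at the transition state. It thought the breaking bond should be stretched but not gone. The calculation puts the two distances side by side: N4-C3 at the transition state, 1.90 Å, is longer than N4-C8, 1.53 Å. On the breaking bond: the blind forecast of 2.10 Å for N4-C3 at the transition state was 0.20 Å too long. On the forming bond: the forecast of 1.95 Å for N4-C8 was 0.42 Å too long.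

Distances alone do not say how far a bond has changed, so I turn to bond orders. A word on what they mean: bond orders are Wiberg bond orders in the IAO basis and charges are IAO charges, at B3LYP-D3(BJ)/def2-SVP on the data set's geometries. The saddle point shows an N4-C8 bond order of 0.85 at the transition state and an N4-C3 bond order of 0.55. On how far each has come: N4-C8 has made 76% of its change in bond order, and N4-C3 has made 45% of its change in bond order. That answers the second question: at the transition state, N4-C8 is further along than N4-C3. The carbon frame has its own two numbers, a C6-C3 bond order of 1.18 at the transition state and a C8-C6 bond order of 1.34. On the position of the saddle point: on average the two forming and breaking bonds stand at 60% of their change in bond order, and the transition state is late.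

In short: a barrier of 37.5 kcal/mol in electronic energy at B3LYP-D3/TZVP in the gas phase (above the reactant as the data set optimised it on its own); N4-C8 further along than N4-C3 at the transition state.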